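Let us start with what stands on the board. The reactant is `C/[CH:9]=[CH:4]/[CH2:8][O:5]/[CH:7]=[CH:6]/c1ccccn1`. A methyl group sits on C9, at one end of the double bond between C9 and C4. C8 is a methylene end, joined to C4 on one side and to O5 on the other. Beyond the oxygen, O5 is bonded to C7, and C7 is double-bonded to C6. C6 carries a pyridyl group, attached through the ring carbon next to the nitrogen. Both double bonds are drawn trans. So the two atoms that must meet, C9 and C6, each bear a substituent, while C8 and C7 on either side of the oxygen bear none.

Now the bonds. C6-C9 forms and O5-C8 breaks. C7-O5 rises to a double bond, C8-C4 rises to a double bond, C6-C7 drops to a single bond and C4-C9 drops to a single bond.

Where is the fork, then? The list of bonds is the same on both paths. What differs is the name of the arrangement: at the transition state the reacting atoms form a ring of six atoms, a chair on one path and a boat on the other. The chair path ends in `[CH2:8]=[CH:4][C@H:9](C)[C@H:6]([CH:7]=[O:5])c1ccccn1` and the boat path in `[CH2:8]=[CH:4][C@H:9](C)[C@@H:6]([CH:7]=[O:5])c1ccccn1`. These two products are drawn with opposite configurations at C6 and with one configuration at C9.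

What would one say from the drawings alone? The forecaster reasoned that an open-chain system of this kind should have an intrinsic bias toward the chair. It argued that the partial bonds would be staggered in the chair and that the boat would eclipse the C4-C8 and C7-O5 units. The forecaster thought that both substituents would sit pseudo-equatorial in the chair and add little to it. In the boat the methyl group and the pyridyl group would be brought nearer to each other. The forecaster thought that the flat pyridyl ring might recover a little of that penalty by lying over the allyl fragment. The forecaster expected that the chair path would have the lower barrier. It guessed a figure as well for the gap between the two barriers.

The level is ωB97M-V/def2-TZVP//B3LYP-D3(BJ)/def2-SVP in the gas phase and the energies are given in electronic energy, unless something else is named; a barrier is counted from the reactant at its lowest located minimum. On the ordering of the two barriers, the blind forecast that the chair path would have the lower barrier holds: the barrier in electronic energy above the reactant at its lowest located minimum at ωB97M-V/def2-TZVP//B3LYP-D3(BJ)/def2-SVP in the gas phase on the chair path, 31.2 kcal/mol, is lower than that on the boat path, 35.2 kcal/mol. The blind forecast of 3.5 kcal/mol for the gap by which the chair path would lie below the other, both barriers taken in electronic energy above the reactant at its lowest located minimum at ωB97M-V/def2-TZVP//B3LYP-D3(BJ)/def2-SVP in the gas phase, came out 0.5 kcal/mol too small, which counts as a hit.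

We write the gap on the board by itself: the barrier in electronic energy above the reactant at its lowest located minimum at ωB97M-V/def2-TZVP//B3LYP-D3(BJ)/def2-SVP in the gas phase of the boat path lies 4.0 kcal/mol above that of the chair path. The chair path is favoured over the boat path, of the paths computed. Turning to the two products, the reaction energy in electronic energy between the separate, relaxed molecules of the two sides at ωB97M-V/def2-TZVP//B3LYP-D3(BJ)/def2-SVP in the gas phase on the chair path, -12.8 kcal/mol, and that on the boat path, -12.9 kcal/mol, are about the same.

What do the two transition states look like in terms of their bonds? By bond order is meant the Wiberg bond order in the IAO basis, at B3LYP-D3(BJ)/def2-SVP. We have two bonds to watch on each path, the forming C6-C9 and the breaking O5-C8. How far have they come, path against path? The two paths are about the same in the mean share of their change in bond order that the two forming and breaking bonds have made, the share of its change in bond order that C6-C9 has made and the share of its change in bond order that O5-C8 has made, all at the transition state. Where along each path does the saddle point stand? The transition state is central in both paths. Which of the two bonds has moved on further in the chair? At the chair transition state, O5-C8 is further along than C6-C9. And in the boat? At the boat transition state, O5-C8 is further along than C6-C9. How evenly do the two bonds move on each path? Each path carries its own synchronicity: the synchronicity at the boat transition state, 0.55, is smaller than that at the chair transition state, 0.61. Beside all this we write a second pair of barriers: the barrier in electronic energy above the reactant at its lowest located minimum at B3LYP-D3(BJ)/def2-SVP in the gas phase on the boat path, 28.6 kcal/mol, is higher than that on the chair path, 26.0 kcal/mol.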